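Begin at the reactant end of the path, before any bond has started to change. What do you have in front of you? Two molecules, and the whole reaction as drawn runs like this: `Br[C:5]#[N+:6][O-:8].FC(F)(F)/[N:3]=[CH:2]/c1ccccc1>>FC(F)(F)[N:3]1[C:5](Br)=[N:6][O:8][C@H:2]1c1ccccc1`.

As drawn, from left to right, this step is a 1,3-dipolar cycloaddition of a nitrile oxide to an imine.

Take the nitrile oxide, `Br[C:5]#[N+:6][O-:8]`. Read along it and you meet a bromine atom on C5, a triple bond from C5 to N6, and then O8 on N6. Formally, N6 carries the positive charge and O8 the negative one. What else does C5 carry? Nothing: bromine is its only substituent.

Now the imine, `FC(F)(F)/[N:3]=[CH:2]/c1ccccc1`. Its double bond joins N3 to C2. What hangs on those two atoms? N3 carries a trifluoromethyl group, and C2 carries a hydrogen and a phenyl ring.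

Which atoms have to meet? Look at the product, `FC(F)(F)[N:3]1[C:5](Br)=[N:6][O:8][C@H:2]1c1ccccc1`. A new bond joins C5 to N3, and another joins O8 to C2. Two bonds form, then, C5-N3 and O8-C2, and the open chains have become a five-membered ring that runs N3, C5, N6, O8, C2.

What happens to the bonds already there? None of them breaks. C5-N6 drops to a double bond, and N3-C2 drops to a single bond. O8-N6 is drawn single on both sides, and the product shows no formal charges on N6 or O8.

Check the substituents in the product. C5 keeps its bromine, N3 keeps its trifluoromethyl group, and C2 keeps its hydrogen and phenyl ring. C2 is now bonded to N3, O8, the phenyl ring and hydrogen, and it is drawn as a stereocentre. Keep these groups in view: bromine on C5 and trifluoromethyl on N3 stand at one new bond, hydrogen and phenyl on C2 at the other, where O8 has only N6 as its further neighbour.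

Between the two ends lies the saddle point, where the reacting atoms form a ring of five atoms. How far have C5-N3 and O8-C2 come at that point, and where does this step stand among its like?

Energies are electronic, at B3LYP-D3(BJ)/def2-SVP in the gas phase, counted from the complex of the two partners; how far a bond has come means the share made of its change in Wiberg bond order between the path's two ends. The step has a barrier of 13.4 kcal/mol and a reaction energy of -28.1 kcal/mol. The saddle point in numbers: C5-N3 2.05 Å (bond order 0.32) and O8-C2 2.31 Å (bond order 0.21). The 35 steps of its class, computed alike, have a median of 24% for how far the two forming bonds have come at the saddle point, and eight of ten lie between 20% and 27%; here it is 26% on the mean: this step lies at the upper edge of that span, within a point of its end. Of these steps the half with a reaction energy of -33.2 kcal/mol or under has its saddle points at a median of 23%, the other half at 25%: in this class the bonds have come less far at the saddle points of the more downhill steps; this step is of the less downhill half. Three classes computed alike, in the order of their median reaction energies, each with that median and with the median of how far the bonds have come at its saddle points: a 1,5-electrocyclisation of a C-vinyl nitrile ylide, 66 steps: -42.9 kcal/mol, 25%; this step's class, 35 steps: -33.2 kcal/mol, 24%; a 1,5-electrocyclisation of a vinyldiazo compound to a 3H-pyrazole, 73 steps: -2.4 kcal/mol, 41%. Eight of ten or more of the steps of this step's class keep within 4 points of its median; allow for as much on a next step of the class; less far the more downhill that next step is. B3LYP-D3(BJ)/def2-SVP puts this step's reaction energy too high: on the same geometries ωB97M-V/def2-TZVP gives -36.4 kcal/mol. At ωB97M-V/def2-TZVP the median reaction energy for this step's class would be about -41 kcal/mol in place of -33.2 kcal/mol. At ωB97M-V/def2-TZVP the median reaction energy for the 1,5-electrocyclisation of a C-vinyl nitrile ylide would be about -51 kcal/mol in place of -42.9 kcal/mol. At ωB97M-V/def2-TZVP the median reaction energy for the 1,5-electrocyclisation of a vinyldiazo compound to a 3H-pyrazole would be about -9 kcal/mol in place of -2.4 kcal/mol.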